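`C[C@@H:9](C1CCCC1)[C:1](=O)[CH:7]=[N+:8]=[N-:5]`

Reading the drawing: the carbonyl carbon C1 sits between C9, a stereocentre with a methyl group, a cyclopentyl ring and one hydrogen, and C7, which has one hydrogen and the diazo group: `C[C@@H:9](C1CCCC1)[C:1](=O)[CH:7]=[N+:8]=[N-:5]>>C[C@@H:9](C1CCCC1)[CH:7]=[C:1]=O.[N:8]#[N:5]`. As drawn, from left to right, this step is a Wolff rearrangement.

The left side is one molecule, the diazo ketone `C[C@H:9]([C:1](=O)[CH:7]=[N+:8]=[N-:5])C1CCCC1`. Its diazo group is the chain C7, N8, N5, drawn with a formal positive charge on N8 and a formal negative charge on N5. The right side is two molecules. One is the ketene `C[C@H:9]([CH:7]=[C:1]=O)C1CCCC1`, and the other is dinitrogen, `[N:8]#[N:5]`, built from N8 and N5 alone and drawn with no formal charges. The new bond on the product side is C9-C7: the carbon C9, with its methyl group and its ring, is attached to C7 on the right and to C1 on the left. C9-C1 is gone. C7-N8 is gone as well, and that cut separates the two nitrogens from the carbon skeleton. C1-C7 rises to a double bond, which leaves C1 with two neighbours on the right, C7 and its oxygen, each joined by a double bond. N8-N5 is drawn as a double bond on the left and as a triple bond on the right.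

In this class one molecule becomes two; a reaction energy here is the product side's energy less the reactant side's, taken between the separate, relaxed molecules of the two sides; energies, geometries and harmonic frequencies alike come from B3LYP-D3(BJ)/def2-SVP, gas phase; each species counts as an ideal gas at 1 atm, 298.15 K. This step has an electronic reaction energy of -21.4 kcal/mol; in free energy it stands at -33.3 kcal/mol: a correction of -11.9 kcal/mol. -9.8 kcal/mol is the entropy term by itself: splitting one molecule into two trades vibration for translation and rotation; beside the entropy term stands -2.1 kcal/mol of zero-point energy and thermal enthalpy. Taking every class together, over 8,144 computed steps in which one molecule becomes two, none larger than 24 non-hydrogen atoms, the middle one of the corrections is -15.1 kcal/mol; four in five stay between -17.1 kcal/mol and -13.3 kcal/mol; where no class is known, take 15.1 kcal/mol off the electronic reaction energy and keep a margin of 2.0 kcal/mol. The margin is too narrow for some kinds of splitting, though, which take off about 18 kcal/mol. In this one class 110 steps are counted: median correction -12.7 kcal/mol, four fifths of them between -13.3 kcal/mol and -12.1 kcal/mol; the step told here stands over that range. For a further step of the class: take 12.7 kcal/mol off its electronic reaction energy to obtain the one in free energy; margin 0.6 kcal/mol, as far as that range reaches from the median; the two margins come from how far the corrections scatter; the error of the level itself is in neither. For this step the count of molecules alone leads to -36.5 kcal/mol, the calculation to -33.3 kcal/mol: a gap of 3.2 kcal/mol, outside the count's margin of 2.0 kcal/mol. With the class's median instead, -21.4 kcal/mol less 12.7 kcal/mol makes -34.1 kcal/mol, 0.8 kcal/mol away from the computed -33.3 kcal/mol, outside the class's margin of 0.6 kcal/mol; here the class's rule comes nearer. B3LYP-D3(BJ)/def2-SVP puts this step's electronic reaction energy too high: on the same geometries ωB97M-V/def2-TZVP gives -32.4 kcal/mol.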